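The question is how high the barrier of `O=c1o[cH:2][cH:9][cH:8][cH:3]1.C1CC1[CH:4]=[CH2:1]>>O=C1O[C@@H:2]2[CH:9]=[CH:8][C@H:3]1[C@@H:4](C1CC1)[CH2:1]2` stands and what its transition state looks like.

The forecaster could see the structures, the changing bonds, the level and the medium; it could see no number of the calculation. The step drawn here, read from left to right, is a Diels-Alder reaction of a 2-pyrone with an alkene. Partner A is `O=c1[cH:3][cH:8][cH:9][cH:2]o1`, which bears C2, C3, C8 and C9, and partner B is `[CH2:1]=[CH:4]C1CC1`, which bears C1 and C4. In the drawn ring of partner A, C3 is bonded to the carbonyl carbon and C2 to the ring oxygen, while C8 and C9 link the two. Partner B carries its cyclopropyl group on C4, and C1 is the methylene end of the vinyl group. Two bonds form, C3-C4 and C2-C1. In the drawn product C8-C9 is a double bond, C4-C1, C3-C8 and C9-C2 are single bonds, and the ester group bridges C2 and C3.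

The forecaster judged partner A to be electron-poor, with C2 as its most electrophilic end. It reasoned that the cyclopropyl group on C4 would act as a mild donor and push density onto C1. The forecaster concluded that contact between C1 and C2 would be the natural start and that C2-C1 would be the shorter forming bond at the transition state. The forecaster argued that C3-C4 would stay the longer one because C4 would be the less reactive end and bond formation at C3 would disrupt conjugation beside the carbonyl. The forecaster thought that the loss of delocalization in the pyrone would cost energy and that the alkene would bring no strong activating group. The forecaster pictured bond lengths between van der Waals contact and full bonds. The transition state should therefore be central.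

The calculation locates a saddle point with a single imaginary frequency of 512i cm-1. Its optimised structure shows C3-C4 measuring 2.36 Å at the transition state. The forecast of 2.40 Å for C3-C4 was 0.04 Å too long, which counts as a hit. The other new bond appears as C2-C1 measuring 2.08 Å. The forecast of 2.15 Å for C2-C1 was 0.07 Å too long, which counts as a hit. C2-C1 at the transition state, 2.08 Å, is shorter than C3-C4, 2.36 Å. For comparison, the step ends with C3-C4 measuring 1.57 Å at the product end of the path and C2-C1 measuring 1.54 Å.

Bond orders and charges come next, and by bond order is meant the Wiberg bond order in the IAO basis, by charge the IAO charge, at B3LYP-D3(BJ)/def2-SVP. The forming bonds carry a bond order of 0.31 for C3-C4 at the transition state and a bond order of 0.45 for C2-C1. In the ring of partner A the structure has a bond order of 1.49 for C8-C9, a bond order of 1.38 for C3-C8 and a bond order of 1.32 for C9-C2. The vinyl bond of partner B stands at a bond order of 1.46 for C4-C1. C3-C4 has made 33% of its change in bond order, and C2-C1 has made 46% of its change in bond order. On average the two forming bonds stand at 40% of their change in bond order. On the position of the saddle point along the path, the blind forecast that the transition state would be central does not hold: the saddle point is early. Along the path the bonds change in one stage, with a synchronicity of 0.83 at the transition state.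

Among the frontier orbitals of the two partners, the gap from the HOMO of partner B to the LUMO of partner A at B3LYP-D3(BJ)/def2-SVP, 4.7 eV, is smaller than the gap from the HOMO of partner A to the LUMO of partner B at B3LYP-D3(BJ)/def2-SVP, 7.1 eV. On the flow of charge, partner A has taken up 0.09 e of charge at the transition state, and partner B has given up 0.09 e of charge at the transition state.

What remains is the energy of the step. What follows is electronic energy with zero-point energy at ωB97M-V/def2-TZVP on geometries from B3LYP-D3(BJ)/def2-SVP in the gas phase, with each barrier counted from the complex of the two partners, wherever nothing else is named. Over the whole step the calculation arrives at a reaction energy of -21.5 kcal/mol at ωB97M-V/def2-TZVP//B3LYP-D3(BJ)/def2-SVP in the gas phase, in electronic energy with zero-point energy, between the minima at the two ends of the path. The cost of reaching the saddle point divides into distortion and interaction. The 22.6 kcal/mol of electronic energy to distort partner A, the 11.7 kcal/mol of electronic energy to distort partner B and the electronic interaction energy of -17.9 kcal/mol between them add up to the barrier of 16.4 kcal/mol in electronic energy above the separated molecules at B3LYP-D3(BJ)/def2-SVP in the gas phase. The climb comes out as a 26.3 kcal/mol barrier at ωB97M-V/def2-TZVP//B3LYP-D3(BJ)/def2-SVP in the gas phase, in electronic energy with zero-point energy, above the complex of the two partners. The blind forecast of 24.0 kcal/mol for the barrier in electronic energy with zero-point energy above the complex of the two partners at ωB97M-V/def2-TZVP//B3LYP-D3(BJ)/def2-SVP in the gas phase was 2.3 kcal/mol too low.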